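`CC(C)C[N:3](C)C.C[CH2:6][F:5]`

Notes to self on this step. N3 has three carbon groups on it: two methyl groups and an isobutyl group, attached through its methylene carbon. C6 is a methylene carbon that carries a methyl group and F5. Both reactants are neutral as drawn. The step as drawn: `CC(C)C[N:3](C)C.C[CH2:6][F:5]>>CC(C)C[N+:3](C)(C)[CH2:6]C.[F-:5]`. On the right, N3 has four carbon groups and a positive formal charge, and F5 stands alone as fluoride with a negative formal charge. So N3-C6 forms and C6-F5 breaks. As drawn, from left to right, this step is a Menshutkin reaction (an amine with an alkyl halide). One convention for later: bond orders are Wiberg bond orders in the IAO basis.

The forecaster reasoned that fluoride would be a poor leaving group. It reasoned that the strong carbon-fluorine bond would have to stretch considerably before fluoride could go. The forecaster argued that charge separation would have to be built up from neutral partners. Both points should make the barrier high for a substitution of this class. The forecaster concluded that the poor leaving group would also place the transition state late. At that point C6-F5 should be well elongated and N3-C6 substantially formed. The forecaster assumed that carbon would have to loosen its hold on fluorine before nitrogen could approach closely. C6-F5 should therefore change before N3-C6. The whole path should run in one concerted stage through a single transition state with no intermediate.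

Now the energies: barriers are counted from the complex of the two partners; the geometries were optimised in that medium too; unless something else is named they are given in electronic energy, in a conductor-like polarizable continuum model of acetonitrile, at B3LYP-D3(BJ)/ma-def2-SVP (with p functions on hydrogen). The atoms to watch along the path are N3, C6 and F5: at 6% of the stretch of the path in which the bonds change the electronic energy at B3LYP-D3(BJ)/ma-def2-SVP (with p functions on hydrogen) in a conductor-like polarizable continuum model of acetonitrile is 8.9 kcal/mol above the complex of the two partners, with N3-C6 at 2.51 Å (bond order 0.06), C6-F5 at 1.51 Å (0.74).

How high is the top of the climb? The calculation finds a 21.5 kcal/mol barrier in electronic energy above the complex of the two partners at B3LYP-D3(BJ)/ma-def2-SVP (with p functions on hydrogen) in a conductor-like polarizable continuum model of acetonitrile. Beside it stands a 27.3 kcal/mol barrier in electronic energy above the complex of the two partners at ωB97M-V/def2-TZVP//B3LYP-D3(BJ)/ma-def2-SVP (with p functions on hydrogen) in a conductor-like polarizable continuum model of acetonitrile. The blind forecast of 30.0 kcal/mol for the barrier in electronic energy above the complex of the two partners at B3LYP-D3(BJ)/ma-def2-SVP (with p functions on hydrogen) in a conductor-like polarizable continuum model of acetonitrile came out 8.5 kcal/mol too high.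

Where does the transition state lie? The transition state comes at 46% of the stretch of the path in which the bonds change. The blind forecast that the transition state would be late does not hold: judged by how far the bond changes have come, the transition state is central.

On the sequence of the two bonds, the forecast that C6-F5 would change before N3-C6 along the path has the numbers leaning its way: the changes in bond order up to the saddle point put C6-F5 ahead, though not by enough on every measure for a firm call. Now the shape of the path: the forecast that the path would run in one stage holds: along the path the bonds change in one stage.

Back to the atoms at the saddle point, with N3-C6 and C6-F5 as the bonds to read: at 46% of the stretch of the path in which the bonds change the electronic energy at B3LYP-D3(BJ)/ma-def2-SVP (with p functions on hydrogen) in a conductor-like polarizable continuum model of acetonitrile is 21.5 kcal/mol above the complex of the two partners, with N3-C6 at 2.15 Å (bond order 0.37), C6-F5 at 1.93 Å (0.36). At 46% of that stretch the path is not yet at its end: the energy there lies 30.4 kcal/mol above the minimum at the product end of the path. The calculation gives a reaction energy of -8.9 kcal/mol in electronic energy between the minima at the two ends of the path at B3LYP-D3(BJ)/ma-def2-SVP (with p functions on hydrogen) in a conductor-like polarizable continuum model of acetonitrile.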